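On the six-membered ring of `Clc1ccccc1-[c:11]1[n:5][n:8][cH:6][n:1][n:10]1`, made of four nitrogens and two carbons, C11 carries an ortho-chlorophenyl group and C6, across the ring from it, carries a hydrogen. Each of these ring carbons has two ring nitrogens as neighbours: N5 and N10 on C11, N8 and N1 on C6. The other molecule, `[CH:2]#[C:7]OC`, is an alkyne with a methoxy group on C7 and a hydrogen on C2. With labels on the reacting atoms, the step is `Clc1ccccc1-[c:11]1[n:5][n:8][cH:6][n:1][n:10]1.CO[C:7]#[CH:2]>>CO[C:7]1=[CH:2][C@:11]2(c3ccccc3Cl)[N:5]=[N:8][C@H:6]1[N:1]=[N:10]2`. As drawn, from left to right, this step is a Diels-Alder reaction of an azine with an alkyne. Two bonds form, C11-C2 and C6-C7, and each joins a ring carbon of the azine to one end of the alkyne. This pairing links the methoxy-bearing C7 to the hydrogen-bearing C6, and the hydrogen-bearing C2 to the aryl-bearing C11. C2-C7, a triple bond in the alkyne, is a double bond in the product. In the azine ring, C11-N5, C11-N10, N8-C6 and N1-C6 each drops to a single bond, and N5-N8 and N10-N1 each rises to a double bond. The product `CO[C:7]1=[CH:2][C@:11]2(c3ccccc3Cl)[N:5]=[N:8][C@H:6]1[N:1]=[N:10]2` is bicyclic, with C11 and C6 as its bridgeheads and three bridges of two atoms each between them. C11 now bears the aryl group, N5, N10 and C2, and C6 bears its hydrogen, N8, N1 and C7. The geometries come from B3LYP-D3(BJ)/def2-SVP; the barriers, electronic energies in the gas phase, count from the separated molecules. At B3LYP/def2-SVP this step's barrier is 20.5 kcal/mol, at B3LYP-D3(BJ)/def2-SVP 10.8 kcal/mol: a move by -9.7 kcal/mol. Over 182 steps of the class, computed alike, that change has a median of -9.1 kcal/mol; its middle eight tenths run from -10.9 kcal/mol to -7.2 kcal/mol: this step lies inside that span. The barrier at B3LYP-D3(BJ)/def2-SVP of a next step computed alike is estimated by its barrier at B3LYP/def2-SVP with the class's median added, give or take 1.9 kcal/mol: no fewer than eight of ten counted steps lay within the allowance. With no median added, this step's two barriers, 20.5 kcal/mol and 10.8 kcal/mol, are 9.7 kcal/mol apart; with the median added the sum reads 11.4 kcal/mol and misses by 0.6 kcal/mol: within the allowance. This step is one of the 182 steps counted.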